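`C[C:5]#[N+:6][CH2-:2].C1CC1[N:7]=[CH2:4]`

Groups at the reacting atoms as drawn, for later me: C5 carries a methyl group, N7 carries a cyclopropyl group, and C2 and C4 are each a methylene end. The step as drawn: `C[C:5]#[N+:6][CH2-:2].C1CC1[N:7]=[CH2:4]>>C[C:5]1=[N:6][CH2:2][N:7](C2CC2)[CH2:4]1`. The step drawn here, read from left to right, is a 1,3-dipolar cycloaddition of a nitrile ylide to an imine. The left side has two molecules. The ylide is a chain of C5, N6 and C2: C2 holds the formal minus charge, N6 holds the formal plus, and the triple bond lies on the C5 side of N6. The imine has its double bond between C4 and N7. The right side is one neutral molecule, a five-membered ring of three carbons and two nitrogens, running C5, N6, C2, N7, C4. Two bonds form, C5-C4 and C2-N7, and none breaks. C4-N7 drops to a single bond. The ylide's triple bond is drawn as a double bond in the ring. The comparison is of electronic energies in the gas phase; only the level of the energy changes: the geometries are those of B3LYP-D3(BJ)/def2-SVP; each reaction energy is taken between the separate, relaxed molecules of the two sides. For this step the calculation gives a reaction energy of -63.5 kcal/mol at B3LYP-D3(BJ)/def2-SVP and of -58.6 kcal/mol at B3LYP-D3(BJ)/def2-TZVP: the reaction energy shifts by +4.9 kcal/mol. Over 45 counted steps of this class, the median shift is +5.9 kcal/mol, with eight of ten between +5.2 kcal/mol and +7.0 kcal/mol; this step, one of those counted, lies under that span. For a further step in this class, the class's rule gives its reaction energy at B3LYP-D3(BJ)/def2-TZVP as the one at B3LYP-D3(BJ)/def2-SVP plus 5.9 kcal/mol, give or take 1.1 kcal/mol, as far as that span reaches from the median; what the margin covers is the shift's spread among the counted steps, not the error of either level. On this step: -63.5 kcal/mol plus 5.9 kcal/mol gives -57.6 kcal/mol, against -58.6 kcal/mol at B3LYP-D3(BJ)/def2-TZVP, a gap of 1.0 kcal/mol, inside the margin; a step beyond the span's end nearer the median can still lie inside the margin, which is the span's longer side. On the same geometries the more reliable ωB97M-V/def2-TZVP gives this step a reaction energy of -69.8 kcal/mol.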